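`Fc1ccc([C@@H:8]2[CH:1]=[CH:7][CH2:5][N:3]=[N:2]2)cc1`

Start with what sits on the reacting atoms: a para-fluorophenyl ring hangs on C8, and this aryl group is the molecule's one substituent, as the drawn reaction shows: `Fc1ccc([C@@H:8]2[CH:1]=[CH:7][CH2:5][N:3]=[N:2]2)cc1>>Fc1ccc(/[CH:8]=[CH:1]/[CH:7]=[CH2:5])cc1.[N:3]#[N:2]`. As drawn, from left to right, this step is a retro-Diels-Alder loss of dinitrogen from a 3,6-dihydropyridazine to a diene.

The reactant is a six-membered ring of four carbons and two nitrogens. Going round it, the ring runs C8, C1, C7, C5, N3, N2, and back to C8. C1 and C7 carry one hydrogen each and are joined by the ring's carbon-carbon double bond. C5 is a methylene group, with two hydrogens and nothing else beyond its ring neighbours. N3 and N2 are joined by a double bond, and neither nitrogen carries a hydrogen or a substituent. C8 bears one hydrogen and the aryl group, and it is the ring's one stereocentre. Each nitrogen is thus tied to one carbon: N2 to the benzylic C8, N3 to the methylene C5. The fluorine stands on the aryl ring, at the para position, away from the reacting atoms and untouched by the step.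

Two bonds break: C8-N2 and C5-N3. The two nitrogens leave as dinitrogen, and N3-N2 rises to a triple bond. The four carbons C8, C1, C7 and C5 remain as an open chain. C8-C1 rises to a double bond, C7-C5 rises to a double bond, and C1-C7 drops to a single bond. What is new in the organic product is a conjugated diene: C8 bears the aryl group and one hydrogen on a double bond drawn trans, and C5 is a terminal methylene.

Counted from the reactant at its lowest located minimum: electronic energies, gas phase, geometries from B3LYP-D3(BJ)/def2-SVP throughout. +3.3 kcal/mol: by so much this step's barrier moves from B3LYP-D3(BJ)/def2-SVP, 6.0 kcal/mol, to ωB97M-V/def2-TZVP, 9.3 kcal/mol. Among the 326 steps of its class computed alike the median move is +3.3 kcal/mol; between +2.5 kcal/mol and +4.4 kcal/mol lie eight of ten: this step lies inside that span. For a next step of this class computed alike: add the class's median to the barrier at B3LYP-D3(BJ)/def2-SVP and allow for 1.1 kcal/mol: so near the sum came to the barrier at ωB97M-V/def2-TZVP in eight of ten or more of these steps. Held against this step: the sum, 9.3 kcal/mol, lies 0.0 kcal/mol from the barrier at ωB97M-V/def2-TZVP, 9.3 kcal/mol: inside the allowance.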